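The forecaster argued that the groups on the two molecules would decide how evenly the new bonds grow. As drawn, from left to right, this step is a Diels-Alder reaction of an azine with an alkene. Partner A is `C[c:10]1[n:2][n:11][cH:6][n:7][n:9]1`, which bears N2, C6, N7, N9, C10 and N11, and partner B is `[CH2:5]=[CH:3]CCC`, which bears C3 and C5. In partner A, C10 bears a methyl group and C6 bears a hydrogen. In partner B, C3 bears a propyl group and C5 is a bare methylene end. The bonds C10-C5 and C6-C3 form in this step, and the product joins C10 and C6 through three bridges of two atoms each: N2-N11, N9-N7 and C5-C3. The product draws N2-N11 and N9-N7 as double bonds.

The forecaster reasoned that C5 would be the nucleophilic end of the alkene and that C6 would be the more electrophilic and more accessible ring carbon. It reasoned that these two effects would pull in opposite directions for this pairing: C5 would meet the methyl-bearing C10, and C3 would meet the open C6. It expected the propyl group on C3 to retard the C6-C3 contact more than the methyl group on C10 would retard C5. The forecaster concluded that C10-C5 should be noticeably the shorter forming bond at the transition state, with C6-C3 trailing it. A monoalkyl alkene should be a weak partner even for this ring, and the methyl group should make the ring a little less electron-poor. The forecaster expected the cost of bringing two molecules together to weigh heavily on the free-energy barrier. It expected the step to release much energy since two strong carbon-carbon sigma bonds would replace two pi bonds, and that should place the transition state early with both forming bonds long.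

The first question for the calculation is where the new bonds stand at the saddle point. The optimised structure has a C10-C5 distance of 2.13 Å at the transition state. The forecast of 2.20 Å for C10-C5 came out 0.07 Å too long, which counts as a hit. The second new bond comes next, and the same structure carries a C6-C3 distance of 2.16 Å. The forecast of 2.34 Å for C6-C3 came out 0.18 Å too long. For comparison, the product end of the path has a C10-C5 distance of 1.56 Å at the product end of the path and a C6-C3 distance of 1.56 Å.

Distances alone leave open how much of the bonding has changed, and bond orders address that; the charges are IAO charges and the bond orders are of Wiberg's kind, in the IAO basis, at B3LYP-D3(BJ)/def2-SVP. The two new bonds show a bond order of 0.38 for C10-C5 at the transition state and a bond order of 0.35 for C6-C3. The nitrogen pairs of the ring show a bond order of 1.61 for N9-N7 and a bond order of 1.60 for N2-N11. The old alkene bond carries a bond order of 1.50 for C5-C3. C10-C5 stands at 40% of its change in bond order, and C6-C3 stands at 38% of its change in bond order. C10-C5 and C6-C3 are about equally far along at the transition state, and along the path C10-C5 and C6-C3 change together. The path has a single stage. On average the two forming bonds stand at 39% of their change in bond order at the transition state. The blind forecast that the transition state would be early holds: the transition state is early.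

Energies come next, and the level is ωB97M-V/def2-TZVP//B3LYP-D3(BJ)/def2-SVP in the gas phase and the energies are given in free energy (low modes after Grimme, 1 atm), unless something else is named; a barrier is counted from the separated molecules. The overall step has a reaction energy of -7.4 kcal/mol in free energy (low modes after Grimme, 1 atm) between the separate, relaxed molecules of the two sides at ωB97M-V/def2-TZVP//B3LYP-D3(BJ)/def2-SVP in the gas phase. Between the frontier orbitals of the separated molecules, the gap from the HOMO of partner B to the LUMO of partner A at B3LYP-D3(BJ)/def2-SVP, 4.0 eV, is smaller than the gap from the HOMO of partner A to the LUMO of partner B at B3LYP-D3(BJ)/def2-SVP, 6.9 eV. Reaching the saddle point costs each partner some distortion, and the electronic distortion energy of partner B at B3LYP-D3(BJ)/def2-SVP in the gas phase, 9.4 kcal/mol, is smaller than that of partner A, 20.1 kcal/mol. The 20.1 kcal/mol of electronic energy to distort partner A, the 9.4 kcal/mol of electronic energy to distort partner B and the electronic interaction energy of -20.7 kcal/mol between them add up to the barrier of 8.8 kcal/mol in electronic energy above the separated molecules at B3LYP-D3(BJ)/def2-SVP in the gas phase. The climb that counts for the step then comes out as a barrier in free energy (low modes after Grimme, 1 atm) above the separated molecules at ωB97M-V/def2-TZVP//B3LYP-D3(BJ)/def2-SVP in the gas phase that comes to 28.9 kcal/mol. The blind forecast of 28.0 kcal/mol for the barrier in free energy (low modes after Grimme, 1 atm) above the separated molecules at ωB97M-V/def2-TZVP//B3LYP-D3(BJ)/def2-SVP in the gas phase came out 0.9 kcal/mol too low, which counts as a hit.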